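`C/[N:5]=[C:4](\C)[O:3][c:2]1ccccc1-c1ccoc1>>C[N:5]([C:4](C)=[O:3])[c:2]1ccccc1-c1ccoc1`

`CCC(=O)c1cccc[c:2]1[O:3]/[C:4](C)=[N:5]/C>>CCC(=O)c1cccc[c:2]1[N:5](C)[C:4](C)=[O:3]`

Each of the two reactions drawn here, read from left to right, is a Chapman rearrangement.

The reacting unit stays the same in the 3-furyl member and the propanoyl member: a benzene ring whose carbon C2 carries oxygen O3, with O3 bonded to C4 and C4 joined by a double bond to nitrogen N5. C4 also bears a methyl group, and N5 bears a second methyl group, which makes each reactant an aryl imidate. In both reactions the C2-N5 bond forms and the C2-O3 bond breaks, and the benzene ring passes from O3 to N5. In the same step, O3-C4 rises to a double bond and C4-N5 drops to a single bond. The one group that differs stands on the ring carbon directly bonded to C2, next to an atom at which one bond forms and another breaks. In the 3-furyl member this group is a furan ring, five-membered with one ring oxygen, bonded through a ring carbon that is not adjacent to that oxygen. In the propanoyl member it is a ketone group, whose carbonyl carbon is bonded to the benzene ring and carries an ethyl group. Each product is a tertiary amide: N5 carries its methyl group, the benzene ring through C2, and C4, which bears O3 and a methyl group. The furan ring and the ketone group remain in their places on the benzene ring.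

All barriers here come from one level, B3LYP-D3(BJ)/def2-SVP, in the gas phase; the two barriers have the same kind of zero: the reactant at its lowest located minimum; a gap is called only where it is larger than 1.0 kcal/mol; both kinds of energy rest on the geometries computed at B3LYP-D3(BJ)/def2-SVP, and the harmonic frequencies are computed there too; the free energies are for 298.15 K, each molecule taken as an ideal gas at 1 atm. The 3-furyl member's barrier stands at 40.0 kcal/mol and the propanoyl member's at 33.7 kcal/mol in electronic energy; the propanoyl member's is the lower by 6.3 kcal/mol. In free energy the barrier is 39.1 kcal/mol for the 3-furyl member and 33.7 kcal/mol for the propanoyl member: the propanoyl member has the lower barrier, by 5.4 kcal/mol. With the change of the kind of energy the 3-furyl member's barrier moves by -0.9 kcal/mol and the propanoyl member's by 0.0 kcal/mol; taken as the propanoyl member's barrier less the 3-furyl member's, the gap is -6.3 kcal/mol in electronic energy and -5.4 kcal/mol in free energy, a move of 0.9 kcal/mol. For the 178 pairs counted in this class, which 132 reactions make up, a gap moves by 0.5 kcal/mol in the median where a barrier moves by 1.0 kcal/mol (sizes alone), and by 0.9 kcal/mol or less in eight pairs of ten; 99 of the pairs have a gap that is called in electronic energy: in free energy the order is kept in 79 of these, turned round in none and too close to call in 20; the count takes in this pair too. Should a further pair of this class come up, take the gap in electronic energy as the estimate of the gap in free energy, usually to within 0.9 kcal/mol; against a gap's 0.5 kcal/mol, a barrier's own median move is 1.0 kcal/mol: twice as much or more; how true the harmonic treatment is lies outside these numbers. The gap of this pair moves by 0.9 kcal/mol, which lies within the 0.9 kcal/mol that covers eight cases of ten; the order of the two holds, with the propanoyl member the lower in electronic energy as in free energy.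

How often such an estimate holds was counted on some computed cases of the class; for further cases it may hold less often.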